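`F[C:3][F:2].COC(=O)O[C:8]#[C:4]c1ccccc1`

Two fluorines sit on C3, an oxygen sits on C8 and a phenyl group sits on C4 in the step you have in front of you: `F[C:3][F:2].COC(=O)O[C:8]#[C:4]c1ccccc1>>COC(=O)O[C:8]1=[C:4](c2ccccc2)[C@@:3]1(F)[F:2]`. As drawn, from left to right, this step is an addition of a singlet carbene to an alkyne (a cyclopropene forms).

What do you have on the left? The smaller molecule is a single carbon, C3, with two bonds, both to fluorine, and one of those fluorines is the labelled F2. It carries no formal charge. The larger molecule has two carbons, C8 and C4, joined by a triple bond. What hangs on C8? An oxygen, and that oxygen is bonded to a carbonyl carbon, which holds a doubly bonded oxygen and a methoxy group. You can call the whole substituent a methyl carbonate group. C4 holds the phenyl ring through one of its ring carbons.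

And on the right? You find one molecule, and it holds a three-membered ring. Which bonds are new? C3-C8 forms and C3-C4 forms, and C3 has four bonds on this side, two to fluorine and two to ring carbons. Which bonds are gone? The drawing has none that break. Between C8 and C4 you read a triple bond on the left and a double bond on the right. Each of these two carbons has two neighbours on the left and three on the right: C8 has the oxygen, C4 and C3, and C4 has the phenyl carbon, C8 and C3.

Electronic energies in the gas phase are used throughout; a reaction energy is the difference between the separate, relaxed molecules of the two sides; both levels are run on one set of geometries, from B3LYP-D3(BJ)/def2-SVP. At B3LYP-D3(BJ)/def2-SVP this step's reaction energy is -65.9 kcal/mol; at B3LYP-D3(BJ)/def2-TZVP it is -58.7 kcal/mol; the shift is +7.2 kcal/mol. Among the 239 steps counted for this class, the shift has its median at +8.1 kcal/mol; +6.8 kcal/mol to +9.2 kcal/mol holds eight of ten; among those counted, this step lies inside that span. With a further step of this class in hand, the estimate of the reaction energy at B3LYP-D3(BJ)/def2-TZVP is the value at B3LYP-D3(BJ)/def2-SVP plus 8.1 kcal/mol, with a margin of 1.3 kcal/mol, as far as that span reaches from the median; what the margin covers is the shift's spread among the counted steps, not the error of either level. For this step the rule yields -65.9 kcal/mol plus 8.1 kcal/mol, that is -57.8 kcal/mol, against -58.7 kcal/mol at B3LYP-D3(BJ)/def2-TZVP; the two values lie 0.9 kcal/mol apart, inside the margin.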